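Which bonds does the step `Cl[C:9]([CH:5]=[C:10]=[O:7])=[O:6].FC(F)(F)[C:8](C(F)(F)F)=[O:1]>>FC(F)(F)[C:8]1(C(F)(F)F)[O:6][C:9](Cl)=[CH:5][C:10](=[O:7])[O:1]1` make and break, and what margin belongs on a further step of its class?

Two bonds form, O6-C8 and C10-O1, and none breaks. The step drawn here, read from left to right, is a [4+2] cycloaddition of an alpha-oxoketene with a carbonyl compound to a 1,3-dioxin-4-one.

The alpha-oxoketene on the left is an open chain. O7 is double-bonded to C10, C10 is double-bonded to C5, and C5 carries one hydrogen and is singly bonded to C9. C9 is an acid chloride carbon: it bears the chlorine and is double-bonded to O6. The carbonyl compound is hexafluoroacetone, in which C8 is double-bonded to O1 and carries two trifluoromethyl groups.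

The right side is a single molecule with a ring of six atoms, running C8, O6, C9, C5, C10, O1 and back to C8. The alpha-oxoketene supplies four of these ring atoms, and the carbonyl group of hexafluoroacetone supplies the other two. O6-C9 drops to a single bond, C8-O1 drops to a single bond, and C5-C10 drops to a single bond. C9-C5 rises to a double bond.

In the product, C8 bears O1, O6 and both trifluoromethyl groups. C9 bears the chlorine and O6 and is the double-bond partner of C5, which has its one hydrogen. C10 stands between C5 and O1 and bears the double-bonded O7 outside the ring.

Each reaction energy is taken between the separate, relaxed molecules of the two sides; all energies are electronic energies in the gas phase; both levels are run on one set of geometries, from B3LYP-D3(BJ)/def2-SVP. For this step the calculation gives a reaction energy of -15.2 kcal/mol at B3LYP/def2-SVP and of -21.5 kcal/mol at B3LYP-D3(BJ)/def2-SVP: a shift of -6.3 kcal/mol. For this class (473 counted steps), the same change of level shifts the reaction energy by -6.1 kcal/mol in the median, by -7.6 kcal/mol to -4.3 kcal/mol in eight of ten; this step, one of those counted, lies inside that span. As to a further step of the class, the estimate of the reaction energy at B3LYP-D3(BJ)/def2-SVP is the value at B3LYP/def2-SVP less 6.1 kcal/mol, give or take 1.8 kcal/mol, as far as that span reaches from the median; what the margin covers is the shift's spread among the counted steps, not the error of either level. Applied to this step, the rule turns -15.2 kcal/mol into -21.3 kcal/mol (less 6.1 kcal/mol); the calculation at B3LYP-D3(BJ)/def2-SVP has -21.5 kcal/mol, a gap of 0.2 kcal/mol, inside the margin.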